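The bonds that have to go stand in `Cc1ccc(-[c:1]2[n:2][s:8][c:6](=O)[o:4]2)cc1>>Cc1ccc([C:1]#[N+:2][S-:8])cc1.O=[C:6]=[O:4]`: C1-O4 and S8-C6 break, and no bond forms between atoms that start apart. As drawn, from left to right, this step is a loss of carbon dioxide from a 1,3,4-oxathiazol-2-one to a nitrile sulfide. The reactant is a single molecule built on a five-membered ring. Going round that ring from the carbon that bears the aryl group, the atoms run C1, N2, S8, C6, O4, and O4 is bonded back to C1. The ring therefore holds two carbons, one nitrogen, one sulfur and one oxygen. C1 carries a benzene ring with a methyl group in the para position. C6 is a carbonyl carbon: it bears an oxygen outside the ring, one that has no label, and its two ring neighbours are S8 and O4. N2, S8 and O4 carry no substituent, and no hydrogen sits on any of the five ring atoms. Four of the five ring bonds change. The fifth, between N2 and S8, stays in place, and the carbonyl bond at C6 is drawn the same on both sides. The tolyl group has no bond on the list of changes either: its ring and its methyl group are drawn alike in reactant and product.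

Breaking C1-O4 opens the ring at one place, and breaking S8-C6 cuts it at a second, which leaves two separate molecules. One keeps the tolyl group on C1 and holds C1, N2 and S8 as an open chain. C1-N2 rises to a triple bond in it, N2 now carries a formal positive charge, and S8 stands at the end of the chain with a formal negative charge. The other molecule is carbon dioxide, where C6-O4 rises to a double bond and C6 bears its two oxygens and nothing else.

Counted from the reactant at its lowest located minimum; in this class one molecule passes through the saddle point; all at B3LYP-D3(BJ)/def2-SVP, geometries and harmonic frequencies too, as an ideal gas at 298.15 K and 1 atm. The Gibbs free energy of activation is the electronic barrier plus the changes in zero-point energy and thermal enthalpy, plus the entropy term, which is minus the temperature times the change in entropy. 33.5 kcal/mol in electronic energy, 29.3 kcal/mol in free energy: a correction of -4.2 kcal/mol. The entropy term alone comes to -2.7 kcal/mol: a single molecule keeps its translation and nearly all its rotation on the way to the saddle point. In the 197 reactions counted for this class the median correction is -3.4 kcal/mol, four in five from -4.0 kcal/mol to -2.9 kcal/mol; here it lies under that range. A margin of 0.6 kcal/mol around the electronic barrier less 3.4 kcal/mol took in at least four in five of these reactions: keep it for a further reaction. Here: 33.5 kcal/mol less 3.4 kcal/mol leaves 30.1 kcal/mol, against 29.3 kcal/mol computed: 0.8 kcal/mol apart, outside the margin. With the geometries unchanged, a better level, ωB97M-V/def2-TZVP, gives this step an electronic barrier of 41.1 kcal/mol.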